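What has to happen to the bonds when this diazo compound meets this alkene?

Start with the bonds, in the reaction as drawn: `CC(=O)[CH:1]=[N+:4]=[N-:8].COC(=O)C[C:7](C)=[CH2:5]>>COC(=O)C[C@@:7]1(C)[C@H:1](C(C)=O)[N:4]=[N:8][CH2:5]1`. Two bonds have to form, C1-C7 and N8-C5. Alongside them, C1-N4 drops to a single bond and C7-C5 drops to a single bond, while N4-N8 is drawn as a double bond on both sides of the arrow. Every atom of the two molecules stands in the product.

Now look at who is who. C1 is the carbon of the diazo compound, and it carries one hydrogen and the carbonyl group. N4 is the middle nitrogen, with the formal plus charge, and N8 is the terminal one, with the formal minus charge. In the alkene, C5 is the methylene end, and C7 carries a methyl group and the chain that leads to the ester group. C7 gets joined to C1, and C5 gets joined to N8, so a ring closes. As drawn, that ring in the product has five atoms, with N4 and N8 side by side and C5 between N8 and C7. The ester group and the carbonyl group stay outside the ring.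

The step drawn here, read from left to right, is a 1,3-dipolar cycloaddition of a diazo compound to an alkene.

Two conventions are needed from here on. For the energies, unless something else is named, barriers are counted from the complex of the two partners and given in electronic energy, in the gas phase, at B3LYP-D3(BJ)/def2-SVP. For the bonds, by bond order is meant the Wiberg bond order in the IAO basis.

Now walk along the path, and keep your eye on C1 and C7, and on N8 and C5. Take these atoms on the climb: the point at 24% of the stretch of the path in which the bonds change has an electronic energy at B3LYP-D3(BJ)/def2-SVP in the gas phase of 21.2 kcal/mol above the complex of the two partners, with 2.51 Å for C1-C7 (bond order 0.15), 2.29 Å for N8-C5 (0.18).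

Where does the transition state lie? The transition state comes at 44% of the stretch of the path in which the bonds change.

What do C1-C7 and N8-C5 look like there? The point at 44% of the stretch of the path in which the bonds change has an electronic energy at B3LYP-D3(BJ)/def2-SVP in the gas phase of 25.4 kcal/mol above the complex of the two partners, with 2.29 Å for C1-C7 (bond order 0.34), 2.09 Å for N8-C5 (0.41).

How high is the barrier? The calculation finds a barrier of 25.4 kcal/mol at B3LYP-D3(BJ)/def2-SVP in the gas phase, in electronic energy, above the complex of the two partners, and beside it stands a barrier of 28.1 kcal/mol at ωB97M-V/def2-TZVP//B3LYP-D3(BJ)/def2-SVP in the gas phase, in electronic energy, above the complex of the two partners.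

Is this transition state early or late? Early or late is judged here by the bond orders: on average the two forming bonds have come 39% of their way at the transition state (early under 40%, late over 60%), which makes it early; the place on the way, in per cent of the stretch, is a second measure.

The path has a single stage.

Then take C1-C7 and N8-C5 once more, on the far side of the barrier: the point at 98% of the stretch of the path in which the bonds change has an electronic energy at B3LYP-D3(BJ)/def2-SVP in the gas phase of 5.9 kcal/mol below the complex of the two partners, with 1.71 Å for C1-C7 (bond order 0.88), 1.56 Å for N8-C5 (0.95).

From the point at 98% of that stretch the energy has 8.3 kcal/mol yet to fall to the minimum at the product end of the path.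

For the whole step, the calculation arrives at a reaction energy of -14.2 kcal/mol at B3LYP-D3(BJ)/def2-SVP in the gas phase, in electronic energy, between the minima at the two ends of the path. On the same geometries the more reliable ωB97M-V/def2-TZVP gives this step a reaction energy of -23.0 kcal/mol.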